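The bonds to be made and broken can be read off the drawn reaction: `COC(=O)[C:2](/[CH:9]=[N:1]/C(OC)OC)=[N+:8]=[N-:4]>>COC(=O)[c:2]1[cH:9][n:1](C(OC)OC)[n:4][n:8]1`. The step drawn here, read from left to right, is a ring closure of an alpha-diazoimine to a 1,2,3-triazole. One bond has to be made, N1-N4, and no bond breaks outright. The reactant is a single open-chain molecule, so the new bond joins two atoms of the same molecule, and there is no partner to bring in. C2 carries three things: the ester group, the diazo group through N8, and the imine carbon C9. The diazo group is drawn with a formal positive charge on N8 and a formal negative charge on N4, and N4 is the free end of that chain. C9 bears one hydrogen and is drawn with a double bond to N1. N1 carries one further substituent, a carbon that holds one hydrogen and two methoxy groups. Counting along the chain from N1 gives C9, C2, N8 and N4, so joining N4 back to N1 makes a ring of five atoms. In the same step C9-C2, a single bond in the reactant, gains double-bond character, and N1-C9 and C2-N8 drop to single bonds. What is new in the product is the five-membered ring, closed by N1-N4 and carrying no formal charges; within it C2 bears the ester group, C9 its hydrogen, and N1 the carbon with the two methoxy groups. Electronic energies in the gas phase, barriers from the reactant at its lowest located minimum; both levels on geometries from B3LYP-D3(BJ)/def2-SVP. From B3LYP-D3(BJ)/def2-SVP to B3LYP-D3(BJ)/def2-TZVP this step's barrier goes from 7.9 kcal/mol to 8.7 kcal/mol: by +0.8 kcal/mol. The 71 steps of its class computed alike show +1.0 kcal/mol in the median for that change, eight of ten between +0.5 kcal/mol and +1.3 kcal/mol: this step lies inside that span. What to allow for on a next step of this class computed alike: 0.5 kcal/mol around the barrier at B3LYP-D3(BJ)/def2-SVP with the class's median added, as in eight of ten or more of these steps. This step's own sum, 8.9 kcal/mol, misses its barrier at B3LYP-D3(BJ)/def2-TZVP by 0.2 kcal/mol: within the allowance; without the median added the miss is 0.8 kcal/mol; this step is one of the 71 steps counted.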